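The groups at the reacting atoms can be read off the reaction as drawn: `C/[N:3]=[N+:7](\C)[N-:1]C(=O)C(F)(F)F.CS[C:8]#[C:5]C>>CS[C:8]1=[C:5](C)[N:3](C)[N:7](C)[N:1]1C(=O)C(F)(F)F`. The step drawn here, read from left to right, is a 1,3-dipolar cycloaddition of an azimine to an alkyne.

What sits on the three nitrogens of the azimine `C/[N:3]=[N+:7](\C)[N-:1]C(=O)C(F)(F)F`? N3 carries a methyl group and is joined by a double bond to N7. N7 bears the formal positive charge and another methyl group, and it stands in the middle of the chain, bonded to both N3 and N1. N1 bears the formal negative charge and a trifluoroacetyl group, whose carbonyl carbon is bonded directly to N1. The two ends of the chain, N3 and N1, are the atoms that react with the alkyne.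

What sits on the two carbons of the alkyne `CS[C:8]#[C:5]C`? C5 and C8 share the triple bond. C5 carries a methyl group, and C8 carries a methylthio group, attached through its sulfur atom.

Which end of the alkyne meets which end of the azimine? Two bonds form. N3-C5 joins the methylated end of the chain to the methylated alkyne carbon. N1-C8 joins the acylated nitrogen to the carbon that bears sulfur.

What does the product `CS[C:8]1=[C:5](C)[N:3](C)[N:7](C)[N:1]1C(=O)C(F)(F)F` show for the bonds already present? N3-N7 drops to a single bond, and C5-C8 is a double bond in place of the triple bond. The formal charges of the azimine are gone. The product is a five-membered ring of N1, N7, N3, C5 and C8.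

Barriers are heights above the separated molecules; nothing was optimised in a solvent model: the gas-phase geometries are kept, and the energy in such a model is computed on them as they are; the barriers told here are electronic energies, all at B3LYP-D3(BJ)/def2-SVP. This step has a barrier of 5.0 kcal/mol in the gas phase and one of 11.8 kcal/mol in a conductor-like polarizable continuum model of acetonitrile; the shift with the change of medium is +6.8 kcal/mol. Taking the 406 counted steps of the class together, the same change of medium shifts the barrier by +3.6 kcal/mol in the median, and by +1.4 kcal/mol to +5.9 kcal/mol in eight of ten; this step, itself counted, lies above that span. With a further step of the class in view, add 3.6 kcal/mol to its barrier in the gas phase to estimate the one in the conductor-like model of acetonitrile; the margin on that is 2.3 kcal/mol, the farthest that the span runs from its median; the margin tells how well the one medium's barrier can stand in for the other's, nothing on the continuum model's accuracy; with 2.3 kcal/mol of margin on 3.6 kcal/mol, eight cases of ten share the sign of the shift, while its size runs from +1.4 kcal/mol to +5.9 kcal/mol. With this step's own numbers the rule reads 5.0 kcal/mol plus 3.6 kcal/mol, or 8.6 kcal/mol, while the conductor-like model of acetonitrile gives 11.8 kcal/mol, a distance of 3.2 kcal/mol, outside the margin; the barrier in the gas phase, left as it is, lies 6.8 kcal/mol from the value computed in the conductor-like model of acetonitrile. With the geometries unchanged, a better level, ωB97M-V/def2-TZVP, gives this step a gas-phase barrier of 13.3 kcal/mol.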